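`CC(C)(C1CC1)[C:4]#[CH:8].C1CO[BH:6]O1>>CC(C)(C1CC1)/[CH:4]=[CH:8]/[B:6]1OCCO1`

`CC(C)(C(F)(F)F)[C:4]#[CH:8].C1CO[BH:6]O1>>CC(C)(C(F)(F)F)/[CH:4]=[CH:8]/[B:6]1OCCO1`

The two reactions drawn here belong to one class: read from left to right, each is a hydroboration of an alkyne by a free monomeric borane, boron and hydrogen adding to one side over four centres.

A single group separates the two structures: the cyclopropyl member carries a cyclopropyl ring where the trifluoromethyl member carries a trifluoromethyl group. In each member that group is bonded to a quaternary carbon, which also holds two methyl groups and is attached to the alkyne at C4. The changed group therefore sits further off than the neighbour of a reacting atom: its point of attachment is the neighbour of C4, and that carbon keeps all its bonds. C8 is the terminal alkyne carbon and bears a hydrogen. The borane partner, the same in both members, is a five-membered ring in which one boron lies between two oxygen atoms, the oxygens being linked by a two-carbon bridge. That boron, B6, carries the hydrogen H6. In both members two bonds form, C8-B6 and C4-H6, and one breaks, B6-H6. The triple bond C8-C4 becomes a double bond. Each product is an alkene: C8 bears the boron ring, C4 bears the former H6 and the quaternary carbon, and the boron ring and the quaternary carbon lie trans across the double bond as drawn.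

Each structure is the one optimised in the gas phase, with the solvent model added by a single-point calculation; gaps of 1.0 kcal/mol or less are left uncalled; both members' barriers are counted from the separated molecules; every barrier below is an electronic energy at B3LYP-D3(BJ)/def2-SVP. In the gas phase the barrier is 29.5 kcal/mol for the cyclopropyl member and 31.4 kcal/mol for the trifluoromethyl member: the cyclopropyl member has the lower barrier, by 1.9 kcal/mol. The barriers in a conductor-like polarizable continuum model of acetonitrile are 28.8 kcal/mol for the cyclopropyl member and 31.2 kcal/mol for the trifluoromethyl member: the cyclopropyl member has the lower barrier, by 2.4 kcal/mol. From the gas phase to the conductor-like model of acetonitrile the cyclopropyl member's barrier moves by -0.7 kcal/mol and the trifluoromethyl member's by -0.2 kcal/mol; taken as the trifluoromethyl member's barrier less the cyclopropyl member's, the gap is +1.9 kcal/mol in the gas phase and +2.4 kcal/mol in the conductor-like model of acetonitrile, a move of 0.5 kcal/mol. Over 37 counted pairs, made of 43 reactions of this class, barriers move by 1.0 kcal/mol in the median, gaps by 0.5 kcal/mol, each taken without its sign; in eight of ten pairs the gap moves by 1.3 kcal/mol at most; among the 30 pairs with a called gap in the gas phase the order is the same in the conductor-like model of acetonitrile for 30, the other way round for none and too close to call for none; this pair is one of those counted. If a further pair of this class is in question, the gap in the conductor-like model of acetonitrile is usually found within 1.3 kcal/mol of the gap in the gas phase; a barrier by itself moves by 1.0 kcal/mol in the median, at least twice as far as a gap (0.5 kcal/mol); the 1.3 kcal/mol comes from the spread of the gaps' moves and says nothing of the error of the continuum model. This pair's gap moves by 0.5 kcal/mol, within the allowance of 1.3 kcal/mol; the cyclopropyl member has the lower barrier in the gas phase and in the conductor-like model of acetonitrile alike: the order holds.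

How often such an estimate holds was counted on some computed cases of the class; for further cases it may hold less often.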